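Notes to self on the hydrate-plus-aldehyde hydrogen swap. The whole step, with labels, is `C[CH:6](O)[OH:8].C[CH:1]=[O:3]>>C[C:6](O)=[O:8].C[CH2:1][OH:3]`.

Start with what sits where. In `C[CH:6](O)[OH:8]` the carbon C6 carries a methyl group, two hydroxyl groups and one hydrogen, H6. One of the hydroxyl oxygens is O8, and it holds H8. In `C[CH:1]=[O:3]` the carbonyl carbon C1 carries a methyl group and a hydrogen and is doubly bonded to O3. The products are `CC(=O)O` and `CCO`.

Now the bookkeeping of bonds. C6-H6 breaks and C1-H6 forms, so H6 moves from carbon to carbon. O8-H8 breaks and H8-O3 forms, so H8 moves from oxygen to oxygen. C6-O8 rises to a double bond. C1-O3 drops to a single bond. The reacting atoms C6, H6, C1, O3, H8 and O8 make a ring of six atoms in the transition state.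

What would one expect from the drawing alone? The forecaster pictured a circular flow of electrons in which H6 would leave as a hydride toward C1 while H8 would go as a proton to O3. The forecaster reasoned that the oxygen-to-oxygen move of H8 is a soft motion, whereas the carbon-to-carbon move of H6 should need the two carbons to come close. On the sequence it therefore expected H8-O3 to change before C1-H6. The forecaster expected no intermediate and a single descent from one saddle, so it guessed a path in one stage. The forecaster judged that the saddle should lie in the middle of the hydride transfer, and its guess was a central transition state. The forecaster thought the second hydroxyl group on C6 should help H6 to leave, and it expected the acid and alcohol products to keep the barrier below that of a plain alcohol-to-aldehyde exchange.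

Conventions before any value: barriers are counted from the complex of the two partners; unless something else is named they are given in electronic energy, in the gas phase, at B3LYP-D3(BJ)/def2-SVP. Also, the charges are IAO charges and the bond orders are of Wiberg's kind, in the IAO basis.

Now walk the path from the reactant end. The things to look at are the four bonds to H6 and H8. The calculation gives a starting picture: at 5% of the stretch of the path in which the bonds change the electronic energy at B3LYP-D3(BJ)/def2-SVP in the gas phase is 10.2 kcal/mol above the complex of the two partners, with C1-H6 at 1.88 Å (bond order 0.06), H8-O3 at 1.74 Å (0.09), C6-H6 at 1.11 Å (0.86), O8-H8 at 0.98 Å (0.78).

Where is the top? According to the calculation, the transition state comes at 62% of the stretch of the path in which the bonds change. The climb comes out as a barrier of 23.9 kcal/mol in electronic energy above the complex of the two partners at B3LYP-D3(BJ)/def2-SVP in the gas phase. The second level on the same geometry gives a barrier of 29.2 kcal/mol in electronic energy above the complex of the two partners at ωB97M-V/def2-TZVP//B3LYP-D3(BJ)/def2-SVP in the gas phase. On the height: the blind forecast of 26.0 kcal/mol for the barrier in electronic energy above the complex of the two partners at B3LYP-D3(BJ)/def2-SVP in the gas phase came out 2.1 kcal/mol too high. On the place of the saddle: the blind forecast that the transition state would be central holds: judged by how far the bond changes have come, the transition state is central.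

Next, look past the top at the same four bonds, to see where H6 and H8 now stand between their old and new partners. The calculation finds that at 75% of the stretch of the path in which the bonds change the electronic energy at B3LYP-D3(BJ)/def2-SVP in the gas phase is 13.6 kcal/mol above the complex of the two partners, with C1-H6 at 1.17 Å (bond order 0.74), H8-O3 at 1.02 Å (0.65), C6-H6 at 1.55 Å (0.19), O8-H8 at 1.39 Å (0.23).

What about the two bonds that are given up by the hydrate? The calculation says that along the path C6-H6 and O8-H8 change together. On the sequence of the two new bonds: the blind forecast that H8-O3 would change before C1-H6 along the path stays open: the calculation does not settle it. On the shape of the path: the forecast that the path would run in one stage holds: the path has a single stage.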